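The bonds at stake in `COC/[CH:7]=[CH:1]/[CH2:3][Si:6](F)(F)F>>COC[C@@H:7]([CH:1]=[CH2:3])[Si:6](F)(F)F` are Si6-C7, which forms, and Si6-C3, which breaks. As drawn, from left to right, this step is a 1,3-silyl shift of an allylsilane. Silicon carries three fluorines and starts on the methylene end C3, which is joined to C1. C1 and C7 share the double bond, and C7 also bears the methoxymethyl group. In the product silicon stands on C7, C3-C1 rises to a double bond, and C1-C7 drops to a single bond.

Which structures do the energies belong to? The saddle point and the minima on both sides were optimised at B3LYP-D3(BJ)/def2-SVP. Every other level here is a single point on those geometries. Two such levels are at hand: B3LYP/def2-SVP, which keeps the basis set, and ωB97X-D/def2-TZVP, which has a functional and a basis set of its own.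

How high is the saddle point at each of the three levels? The setting, unless another is named: electronic energy, B3LYP-D3(BJ)/def2-SVP, the gas phase, with a barrier measured from the reactant at its lowest located minimum. The calculation finds a barrier of 44.8 kcal/mol above the reactant at its lowest located minimum, in electronic energy at B3LYP-D3(BJ)/def2-SVP in the gas phase. The first single point on those structures gives a barrier of 45.9 kcal/mol above the reactant at its lowest located minimum, in electronic energy at B3LYP/def2-SVP//B3LYP-D3(BJ)/def2-SVP in the gas phase. The second single point comes out at a barrier of 47.3 kcal/mol above the reactant at its lowest located minimum, in electronic energy at ωB97X-D/def2-TZVP//B3LYP-D3(BJ)/def2-SVP in the gas phase.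

What lies between the two ends of the step, reactant and product? The optimised structures carry a 0.4 kcal/mol reaction energy between the reactant and the product, each at its lowest located minimum, in electronic energy at B3LYP-D3(BJ)/def2-SVP in the gas phase. The first single point yields a 1.3 kcal/mol reaction energy between the reactant and the product, each at its lowest located minimum, in electronic energy at B3LYP/def2-SVP//B3LYP-D3(BJ)/def2-SVP in the gas phase. The second single point brings a 2.3 kcal/mol reaction energy between the reactant and the product, each at its lowest located minimum, in electronic energy at ωB97X-D/def2-TZVP//B3LYP-D3(BJ)/def2-SVP in the gas phase.

How far apart, then, do the barrier at the geometry's own level and the barrier from the second single point lie? From B3LYP-D3(BJ)/def2-SVP to ωB97X-D/def2-TZVP//B3LYP-D3(BJ)/def2-SVP the barrier, counted from the reactant at its lowest located minimum, rises by 2.5 kcal/mol; both barriers are in electronic energy in the gas phase.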